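How high is the barrier to joining a carbene carbon to an aldehyde carbon? Here is the reaction in front of you: `O=C(C1C[C@H](c2ccc(cc2)-c2ccc([CH:6]=[O:1])cc2)ON=1)OCC.N1([C:9]N(C)C(C)=C1C)C.CO>>Cc1c([n+](C)[c:9](n1C)[C@H:6]([O-:1])c1ccc(cc1)-c1ccc(cc1)[C@H]1CC(C(=O)OCC)=NO1)C.CO`

As drawn, the step is an addition of an N-heterocyclic carbene to an aldehyde, with methanol beside the oxygen.

Start with the aldehyde. What sits on C6? You see O1, a hydrogen and a benzene ring. That ring is joined to a second benzene ring, which carries a five-membered ring holding a nitrogen and an oxygen, and that ring bears an ethyl ester group. Now the other partner. The tetramethylimidazolylidene is a five-membered ring with two nitrogens and three carbons, and it has four methyl groups. C9 lies between the two nitrogens, and each of those nitrogens carries a methyl group. The methanol stands on both sides of the arrow, drawn unchanged.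

Which bonds have to change? C6-C9 forms, and C6-O1 becomes a single bond. What about the hydrogen on C6? It stays there in the product. In that product O1 is drawn negative and a ring nitrogen positive.

Two questions are open for you. How far apart do C6 and C9 sit at the transition state? How much double-bond character does C6-O1 show there?

Wiberg bond orders were taken from GFN2-xTB. For the new bond you find C6-C9 at 2.08 Å in the transition state, alongside C6-C9 with a bond order of 0.38. And the carbonyl bond? Here you have C6-O1 with a bond order of 1.56. For comparison, take a C6-C9 distance of 1.53 Å in the path's last minimum.

Now to the opening question. The scale is gas-phase free energy (Grimme's treatment of low modes, 298 K, 1 atm), from the starting minimum; at the reactant end the molecules lie together as one complex. Both energies and geometries are those of a neural network potential named OrbMol v2. The potential was trained to match ωB97M-V/def2-TZVPD. Every electronic energy holds a correction from a small network taught on related steps at the potential's target DFT level. This step has a 6.9 kcal/mol barrier. And where does the step finish? It comes with a -4.0 kcal/mol reaction energy, between the path's two minima, with the products together as one complex. One conformer and arrangement of the partners was followed, and a lower one is not ruled out. A hydrogen bond that is not drawn joins a hydroxyl hydrogen of the methanol to O1 at all three points. The thermal terms were taken from the potential without the correction.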